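`N#CC[C@H:8]1[CH:7]=[CH:5][CH2:4][O:6][S@@:1]1=O>>N#CC/[CH:8]=[CH:7]/[CH:5]=[CH2:4].O=[S:1]=[O:6]`

`COC[C@@H:8]1[CH:7]=[CH:5][CH2:4][O:6][S@:1]1=O>>COC/[CH:8]=[CH:7]/[CH:5]=[CH2:4].O=[S:1]=[O:6]`

The two reactions shown share their class: either one, taken from left to right as drawn, is a retro-hetero-Diels-Alder loss of sulfur dioxide from a sultine to a diene.

One swap separates the two: the group on C8 is cyanomethyl in the cyanomethyl member and methoxymethyl in the methoxymethyl member. Left-hand side, in each: one molecule, a six-membered ring running S1, C8, C7, C5, C4, O6 and back to S1, with a C7-C5 double bond and a further oxygen on sulfur. Right-hand side, in each: two molecules, sulfur dioxide holding S1 and O6, and an open-chain diene running C8, C7, C5, C4. The bond changes are the same for both members. C8-S1 and C4-O6 break, and the ring comes apart into those two molecules. C8-C7 rises to a double bond, C5-C4 rises to a double bond, O6-S1 rises to a double bond, and C7-C5 drops to a single bond. Now the group. On the left it sits on C8, an atom whose bonds change: the ring carbon bonded to S1. On the right it is still on C8, now one end of the diene, with C4 at the other end. Its methylene carbon is the atom attached to C8 on both sides; the cyano carbon or the methoxy oxygen stands two bonds from C8.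

Structures are not part of the comparison: reactants and products are those of B3LYP-D3(BJ)/def2-SVP, and so are the harmonic frequencies; a difference of 1.0 kcal/mol or less is too close to call; above that, the lower reaction energy is the more negative or less positive one; right-hand side less left-hand side, taken between the separate, relaxed molecules of the two sides: that is either member's reaction energy; what is compared throughout is the reaction energy at B3LYP-D3(BJ)/def2-SVP in the gas phase; the conditions behind a free energy are an ideal gas at 1 atm for each molecule, and 298.15 K; two product molecules have more free motion than the one reactant had, and only the free energy counts that gain of entropy.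

Taken in electronic energy, the reaction energy is 13.3 kcal/mol in the cyanomethyl member's case and 15.2 kcal/mol in the methoxymethyl member's, so that the cyanomethyl member lies 1.9 kcal/mol lower.

For the reaction energy in free energy the calculation returns -3.4 kcal/mol for the cyanomethyl member and -1.7 kcal/mol for the methoxymethyl member, so that the cyanomethyl member lies 1.7 kcal/mol lower.

On paper, the methoxymethyl member's reaction forwards and the cyanomethyl member's backwards add up to an exchange, whose energy is the methoxymethyl member's reaction energy less the cyanomethyl member's.

Between electronic energy and free energy the shifts in reaction energy are -16.7 kcal/mol for the cyanomethyl member, -16.9 kcal/mol for the methoxymethyl member; the difference was +1.9 kcal/mol and becomes +1.7 kcal/mol: a change of 0.2 kcal/mol.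

Within the class (240 counted pairs from 221 reactions), 0.4 kcal/mol is the median size of a difference's change, 16.3 kcal/mol that of a reaction energy's shift; in eight pairs out of ten the change is 0.7 kcal/mol or less; for the 132 pairs that can be ranked in electronic energy, the ranking in free energy is the same in 121, reversed in none and too close to call in 11; that count includes this pair.

Given a further pair from this class, carry the difference in electronic energy over unchanged; eight times out of ten the difference in free energy lies within 0.7 kcal/mol of that; the lower member stays the lower in 121 of 132 pairs that can be ranked; single reaction energies are shifted at least twice as much, 16.3 kcal/mol against 0.4 kcal/mol in the median; the 0.7 kcal/mol reflects how the differences scatter, not how accurate the harmonic treatment is.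

This pair's own difference changes by 0.2 kcal/mol between the two settings, within the rule's 0.7 kcal/mol; in electronic energy as in free energy, the lower reaction energy belongs to the cyanomethyl member.

How often such an estimate holds was counted on some computed cases of the class; for further cases it may hold less often.

Oxidised sulfur needs a larger basis than def2-SVP. The electronic reaction energies are better taken from ωB97M-V/def2-TZVP, which on the same geometries gives +6.8 kcal/mol for the cyanomethyl member and +8.7 kcal/mol for the methoxymethyl member.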